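Study note on this step: `CCC[CH2:3][OH:9].C/[N:5]=[CH:1]/CC(F)(F)F>>CCC[CH:3]=[O:9].C[NH:5][CH2:1]CC(F)(F)F`.

The forecaster thought of a single elementary event, with H3 moving as a hydride from C3 to C1 and H9 moving as a proton from O9 to N5. As drawn, from left to right, this step is an uncatalysed transfer of two hydrogens from an alcohol to an imine. Partner A is `CCC[CH2:3][OH:9]`, which bears C3, H3, H9 and O9, and partner B is `C/[N:5]=[CH:1]/CC(F)(F)F`, which bears C1 and N5. Reading the drawing: two bonds form, H3-C1 and H9-N5, and two break, H3-C3 and O9-H9. C3-O9 rises to a double bond and C1-N5 drops to a single bond.

The forecaster reasoned that with no metal or acid present both hydrogens must be shared between the two molecules at the same time. It expected that sharing to cost distortion in both partners, with C3 going from pyramidal to planar and C1 from planar to pyramidal. The forecaster assumed that the free energy would carry a further cost from the translational and rotational freedom lost when two molecules are forced into one tight ring. The forecaster thought the trifluoromethyl group one carbon away from C1 would help the hydride transfer somewhat, and that the methyl group on N5 and the propyl chain on C3 would each ease their own part. The forecaster inferred its free energy barrier from these costs. The forecaster judged the step to be near thermoneutral or mildly exergonic because a carbon-nitrogen double bond would be traded for a carbon-oxygen double bond. That balance should give a transition state neither clearly early nor late but central. The forecaster pictured the hydride roughly midway between C3 and C1, with the forming bond to C1 a touch longer than the breaking bond to C3.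

Now the energies. Unless something else is named, an energy here is a free energy (low modes after Grimme, 1 M) at ωB97M-V/def2-TZVP on geometries from B3LYP-D3(BJ)/def2-SVP in the gas phase and a barrier is counted from the separated molecules. The saddle point has a single imaginary frequency of 1138i cm-1, and the path runs in one stage. For the electronic side of the climb, the 59.3 kcal/mol of electronic energy to distort partner A, the 10.7 kcal/mol of electronic energy to distort partner B and the electronic interaction energy of -50.3 kcal/mol between them add up to the barrier of 19.7 kcal/mol in electronic energy above the separated molecules at B3LYP-D3(BJ)/def2-SVP in the gas phase. The calculation puts the step at a 39.5 kcal/mol barrier at ωB97M-V/def2-TZVP//B3LYP-D3(BJ)/def2-SVP in the gas phase, in free energy (low modes after Grimme, 1 M), above the separated molecules; the blind forecast of 38.0 kcal/mol for the barrier in free energy (low modes after Grimme, 1 M) above the separated molecules at ωB97M-V/def2-TZVP//B3LYP-D3(BJ)/def2-SVP in the gas phase proved 1.5 kcal/mol too low, which counts as a hit. The step as a whole carries a -6.2 kcal/mol reaction energy at ωB97M-V/def2-TZVP//B3LYP-D3(BJ)/def2-SVP in the gas phase, in free energy (low modes after Grimme, 1 M), between the separate, relaxed molecules of the two sides.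

Next, the hydrogen H3 in transit. The reactant end of the path has an H3-C3 distance of 1.11 Å at the reactant end of the path. At the transition state the optimised structure has an H3-C3 distance of 1.28 Å at the transition state; the forecast of 1.35 Å for H3-C3 proved 0.07 Å too long, which counts as a hit. On the other side of H3, the product end of the path has an H3-C1 distance of 1.12 Å at the product end of the path. The transition state in the calculation has an H3-C1 distance of 1.53 Å at the transition state; the forecast of 1.40 Å for H3-C1 proved 0.13 Å too short. For the other hydrogen, H9, the computed transition state has an O9-H9 distance of 1.34 Å and an H9-N5 distance of 1.16 Å.

Last, the look of the transition state, where charges are IAO charges and bond orders are Wiberg bond orders in the IAO basis, at B3LYP-D3(BJ)/def2-SVP. The two bonds to H3 stand at an H3-C1 bond order of 0.33 at the transition state and an H3-C3 bond order of 0.58. The two bonds to H9 stand at an H9-N5 bond order of 0.58 and an O9-H9 bond order of 0.31. H3-C1 has covered 36% of the way to its product bond order, and H3-C3 has covered 38% of the way to its product bond order. H9-N5 has covered 62% of the way to its product bond order, and O9-H9 has covered 63% of the way to its product bond order. The four bonds as a set have a synchronicity of 0.83 at the transition state, and on average the four forming and breaking bonds stand at 50% of their change in bond order at the transition state. The blind forecast that the transition state would be central holds: the saddle point is central.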